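Notes to self on the ring expansion of `C[C:9]1(O)O[C:7]1(C)[CH:4]=[C:3]=O`, starting at the reactant end with every bond still as drawn. The reactant is a three-membered ring made of C9, C7 and the ring oxygen. C9 carries a methyl group and a hydroxyl group. C7 carries a methyl group and the side chain, which begins at C4 and runs on to C3; C3 is doubly bonded both to C4 and to its terminal oxygen.

The product is `C[C:9]1(O)O[C:7](C)=[CH:4][C:3]1=O`, a five-membered ring. Reading the two drawings against each other: C9-C3 forms and C9-C7 breaks. C9 keeps its methyl group, its hydroxyl group and the ring oxygen, and it changes its carbon partner from C7 to C3. In the same step C7-C4 rises to a double bond and C3-C4 drops to a single bond. The reacting atoms C9, C7, C4 and C3 form a ring of four atoms at the transition state.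

Questions to carry along the path. How long are C9-C3 and C9-C7 at the start of the stretch, and what does that geometry cost? Where does the transition state lie? Do the bond changes come in one stage or in several? How high is the barrier?

Two conventions for later reading. On the bonding numbers, bond orders are Wiberg bond orders in the IAO basis and charges are IAO charges. On the energies, unless something else is named, an energy here is an electronic energy at B3LYP-D3(BJ)/def2-SVP in the gas phase, and a barrier is counted from the minimum at the reactant end of the path.

Look at the two bonds of C9 near the start of the stretch: at 5% of the stretch of the path in which the bonds change the electronic energy at B3LYP-D3(BJ)/def2-SVP in the gas phase is 27.5 kcal/mol above the minimum at the reactant end of the path, with C9-C3 at 2.49 Å (bond order 0.03), C9-C7 at 1.58 Å (0.85).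

Next thing to find is the top of the profile. In the calculation, the transition state lies at 46% of the stretch of the path in which the bonds change, and judged by how far the bond changes have come, the transition state is central.

Now look at the same pair of bonds close to the saddle point, on its product side: at 50% of the stretch of the path in which the bonds change the electronic energy at B3LYP-D3(BJ)/def2-SVP in the gas phase is 46.1 kcal/mol above the minimum at the reactant end of the path, with C9-C3 at 2.16 Å (bond order 0.33), C9-C7 at 1.90 Å (0.38).

For the midpoint of each bond's own change I note both entries as computed. C9-C7 reaches half of its change at 45% of the stretch of the path in which the bonds change. C9-C3 reaches half of its change at 59% of that stretch.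

On the number of stages, along the path the bonds change in one stage.

What remains is the height of the climb. The path's own profile has a barrier of 46.5 kcal/mol in electronic energy above the minimum at the reactant end of the path at B3LYP-D3(BJ)/def2-SVP in the gas phase. A single-point energy on the same geometries yields a barrier of 50.1 kcal/mol in electronic energy above the minimum at the reactant end of the path at ωB97M-V/def2-TZVP//B3LYP-D3(BJ)/def2-SVP in the gas phase.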